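The cyclopropyl member: `C/[N:9]=[N+:3](\C)[N-:7]C1CC1.C[C:2]#[CH:8]>>C[N:9]1[N:3](C)[N:7](C2CC2)[CH:8]=[C:2]1C`

The trifluoroacetyl member: `C/[N:9]=[N+:3](\C)[N-:7]C(=O)C(F)(F)F.C[C:2]#[CH:8]>>C[N:9]1[N:3](C)[N:7](C(=O)C(F)(F)F)[CH:8]=[C:2]1C`

The pair shown is made of two reactions of a single class: from left to right as drawn, a 1,3-dipolar cycloaddition of an azimine to an alkyne each time.

Note to self: the alkyne is identical in both, with a methyl on C2 and a hydrogen on C8, and both azimines have the chain N9, N3, N7, with a methyl on N9 and a methyl on N3. The left-hand side of each member is two separate molecules, the azimine and the alkyne. The azimine has a double bond N9-N3, a formal plus charge on N3 and a formal minus charge on N7. The right-hand side of each member is one uncharged molecule, a five-membered ring running N9, N3, N7, C8, C2. For both members, the new bonds are N9-C2 and N7-C8, so two bonds form and the ring closes. N9-N3 drops to a single bond. C2-C8 is triple on the left-hand side and double on the right-hand side. No atom is lost.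

The one changed group sits on N7. In the cyclopropyl member, N7 carries a three-membered carbon ring through one of its ring carbons. In the trifluoroacetyl member, N7 carries a carbonyl carbon, which bears the trifluoromethyl group. On the left-hand side the group is on the chain end; on the right-hand side it is on the ring atom N7, bonded to N3 and C8. Either way it stands directly on an atom whose bonds change.

One definition serves both members: right-hand side less left-hand side, taken between the separate, relaxed molecules of the two sides; two reaction energies within 1.0 kcal/mol of each other are too close to call; otherwise the more negative one is named as the lower; the four reaction energies are electronic energies, computed for the gas phase; at neither level is a structure relaxed again: reactants and products stand as optimised at B3LYP-D3(BJ)/def2-SVP.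

The reaction energies at M06-2X/def2-TZVP are -64.0 kcal/mol (the cyclopropyl member) and -57.8 kcal/mol (the trifluoroacetyl member); the difference comes to 6.2 kcal/mol, and the lower value belongs to the cyclopropyl member.

At ωB97M-V/def2-TZVP, -66.8 kcal/mol is computed as the reaction energy of the cyclopropyl member, -59.7 kcal/mol as that of the trifluoroacetyl member; the difference comes to 7.1 kcal/mol, and the lower value belongs to the cyclopropyl member.

The difference, the trifluoroacetyl member's reaction energy less the cyclopropyl member's, is itself a reaction energy: that of a formal exchange, the trifluoroacetyl member's reaction run forwards and the cyclopropyl member's run backwards.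

Putting ωB97M-V/def2-TZVP in place of M06-2X/def2-TZVP shifts the cyclopropyl member's reaction energy by -2.8 kcal/mol and the trifluoroacetyl member's by -1.9 kcal/mol; with its sign, the difference is +6.2 kcal/mol before and +7.1 kcal/mol after the change, 0.9 kcal/mol apart.

From 377 reactions of this class 570 pairs were formed and counted: the median sizes are 2.8 kcal/mol for the shift of a reaction energy and 0.3 kcal/mol for the change of a difference; in eight pairs out of ten the change stays at 0.7 kcal/mol or less; ranking is possible at M06-2X/def2-TZVP for 473 pairs: at ωB97M-V/def2-TZVP the ranking comes out the same in 444, opposite in none, too close to call in 29; this pair is part of that count.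

If the pair is a new one of this class, carry the difference at M06-2X/def2-TZVP over unchanged; eight times out of ten the difference at ωB97M-V/def2-TZVP lies within 0.7 kcal/mol of that; the lower member stays the lower in 444 of 473 pairs that can be ranked; the 0.3 kcal/mol of a difference compares with 2.8 kcal/mol for a reaction energy on its own: at least double; the 0.7 kcal/mol reflects how the differences scatter, not how accurate either level is.

Carried over unchanged, this pair's difference would be off by 0.9 kcal/mol, outside the 0.7 kcal/mol allowed; at M06-2X/def2-TZVP as at ωB97M-V/def2-TZVP, the lower reaction energy belongs to the cyclopropyl member.

How often such an estimate holds was counted on some computed cases of the class; for further cases it may hold less often.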